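A: Start with the drawing. The methoxycarbonyl member, `COC(=O)[C:3]1=[C:1](C)[CH2:4][S@:7](=O)[O:6][CH2:9]1`, is a six-membered ring in which a double bond joins C1 and C3. C1 carries a methyl group and C3 carries the methoxycarbonyl group. C4 links C1 to S7, C9 links C3 to O6, and O6 is bonded to S7. The bromo member, `C[C:1]1=[C:3](Br)[CH2:9][O:6][S@@:7](=O)[CH2:4]1`, has the same ring with a bromine atom on C3.

B: What happens to that ring?

A: The step as drawn is `COC(=O)[C:3]1=[C:1](C)[CH2:4][S@:7](=O)[O:6][CH2:9]1>>COC(=O)[C:3]([C:1](C)=[CH2:4])=[CH2:9].O=[S:7]=[O:6]`. C4-S7 and C9-O6 break in the same step, and sulfur dioxide leaves. C4-C1, C3-C9 and O6-S7 rise to double bonds, while C1-C3 drops to a single bond.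

B: And the varied group?

A: It stands on C3, next to C9, an atom that loses a bond.

B: From the structures, what would one expect?

A: The forecaster reasoned that a group on C3 able to spread electron density over the growing diene would help the transition state. It argued that the ester would conjugate with the extended diene, while bromine would offer only weak lone-pair donation. The forecaster expected the ester member to fragment more easily. It reasoned that the effect should be damped with the group on an internal diene carbon and away from the breaking bond. Energies are given in electronic energy at ωB97M-V/def2-TZVP//B3LYP-D3(BJ)/def2-SVP in the gas phase and a barrier is counted from the reactant at its lowest located minimum, unless something else is named. Each member's transition state is the exo one; the endo paths are not compared here. The blind forecast that the methoxycarbonyl member would have the lower barrier holds: the barrier in electronic energy above the reactant at its lowest located minimum at ωB97M-V/def2-TZVP//B3LYP-D3(BJ)/def2-SVP in the gas phase for the bromo member, 28.0 kcal/mol, is higher than that for the methoxycarbonyl member, 24.1 kcal/mol. As for the size of the difference, the blind forecast of 1.5 kcal/mol for the gap by which the methoxycarbonyl member would lie below the other, both barriers taken in electronic energy above the reactant at its lowest located minimum at ωB97M-V/def2-TZVP//B3LYP-D3(BJ)/def2-SVP in the gas phase, came out 2.4 kcal/mol too small.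

B: What does the change of group do to the barrier, from one member to the other?

A: The barrier in electronic energy above the reactant at its lowest located minimum at ωB97M-V/def2-TZVP//B3LYP-D3(BJ)/def2-SVP in the gas phase of the bromo member lies 3.9 kcal/mol above that of the methoxycarbonyl member.

B: Take the transition states. How long is C9-O6, the breaking bond next to the varied group?

A: Bond orders are Wiberg bond orders in the IAO basis, at B3LYP-D3(BJ)/def2-SVP. The optimised structures have C4-S7 at 2.37 Å and C9-O6 at 1.97 Å at the transition state of the methoxycarbonyl member, and C4-S7 at 2.33 Å and C9-O6 at 1.96 Å at the transition state of the bromo member.

B: And C4-S7, the other breaking bond?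

A: C4-S7 at the transition state of the bromo member, 2.33 Å, is shorter than that bond at the transition state of the methoxycarbonyl member, 2.37 Å. Across the two breaking bonds, the two members are about the same in the C9-O6 distance, the mean share of their change in bond order that the two breaking bonds have made and the synchronicity, all at the transition state.

B: How do those two bonds stand within each member?

A: C4-S7 and C9-O6 are about equally far along at the transition state of the methoxycarbonyl member, and at the transition state of the bromo member, C9-O6 and C4-S7 are about equally far along.

B: Where does the saddle point sit on the path?

A: The transition state is central in both members.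

B: And where does the step end?

A: The reaction energy in electronic energy between the separate, relaxed molecules of the two sides at ωB97M-V/def2-TZVP//B3LYP-D3(BJ)/def2-SVP in the gas phase for the methoxycarbonyl member, 10.6 kcal/mol, and that for the bromo member, 11.4 kcal/mol, are about the same.

B: One more pair of barriers?

A: For the geometries' own functional, the barrier in electronic energy above the reactant at its lowest located minimum at B3LYP-D3(BJ)/def2-SVP in the gas phase for the methoxycarbonyl member, 18.9 kcal/mol, is lower than that for the bromo member, 22.9 kcal/mol.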